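How far along its path does the saddle point of this step lie, and where does that stand among steps of its kind: `Fc1ccc([C:9]#[N+:5][S-:1])cc1.CC(C)(C)[C:7]#[CH:4]>>CC(C)(C)[c:7]1[c:9](-c2ccc(F)cc2)[n:5][s:1][cH:4]1`?

Start with the bonds that have to be made: C9-C7 and S1-C4, two new bonds, each joining an atom of one molecule to an atom of the other. No bond has to be broken outright. C9-N5 and C7-C4, each drawn as a triple bond in its reactant, stay in place as bonds of the product's ring, and each goes down in bond order on the way. As drawn, from left to right, this step is a 1,3-dipolar cycloaddition of a nitrile sulfide to an alkyne.

Now take the two molecules one at a time, and keep your eye on the reacting atoms. The nitrile sulfide offers a chain of three of them: C9, N5 and S1, in that sequence. C9 is triple-bonded to N5, N5 carries a formal positive charge, and S1 carries a formal negative charge. S1 is an end of the chain and bears nothing else. C9 is the other end, and it bears a phenyl ring with a fluorine at the para position.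

The alkyne offers the other two reacting atoms, C7 and C4. C4 is the terminal carbon and bears one hydrogen. C7 bears a tert-butyl group, whose central carbon is bonded to C7 and carries three methyl groups.

Next, read the orientation off the product. C9 is joined to C7, and S1 is joined to C4. The carbon with the fluorophenyl group is therefore bonded to the carbon with the tert-butyl group, and the sulfur is bonded to the carbon with the hydrogen.

The product holds one new five-membered ring, made of three carbons, one nitrogen and one sulfur. Walk round it and you meet C7, C9, N5, S1 and C4, and then C7 again. N5 and S1 stay bonded to each other, and the formal charges on them are gone, for the product is drawn as a neutral molecule. The fluorophenyl and tert-butyl groups come through as drawn, as substituents on the neighbouring ring atoms C9 and C7, and C4 keeps its hydrogen.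

At B3LYP-D3(BJ)/def2-SVP in the gas phase: electronic energies, counted from the complex of the two partners; a bond's progress is the share made of its change in Wiberg bond order between the path's two ends. The step has a barrier of 20.2 kcal/mol and a reaction energy of -65.8 kcal/mol. The saddle point in numbers: C9-C7 2.46 Å (bond order 0.22) and S1-C4 2.58 Å (bond order 0.28). 20%: so far, on the mean, the two forming bonds have come at the saddle point; over 205 steps of the class, computed alike, the median is 18%, and the middle eight tenths run from 16% to 20%: this step lies at the upper edge of that span, within a point of its end. These steps split at their median reaction energy, -75.4 kcal/mol: the more downhill half has its saddle points at a median of 17%, the other half at 19%: in this class the bonds have come less far at the saddle points of the more downhill steps; this step is of the less downhill half. Beside two other classes computed alike, from the most downhill on, each with its median reaction energy and the median of how far the bonds have come at its saddle points: this step's own class, 205 steps: -75.4 kcal/mol, 18%; 66 steps of the kind a transfer of two hydrogens from formic acid to a carbonyl group, drawn as one step: -17.7 kcal/mol, 42%; 34 steps of the kind a Nazarov cyclisation: -2.8 kcal/mol, 45%. A next step of this step's class has 2 points to allow for around the class's median: eight of ten or more of its steps keep within that; less far the more downhill that next step is. On the same geometries the more reliable ωB97M-V/def2-TZVP gives this step a reaction energy of -74.7 kcal/mol. At ωB97M-V/def2-TZVP the median reaction energy for this step's class would be about -83 kcal/mol in place of -75.4 kcal/mol.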